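The bonds that have to be made and broken can be read off the drawing: `CC(C)[C:9]([S:4][CH2:5][CH:2]=[CH2:7])=[CH2:6]>>CC(C)[C:9](=[S:4])[CH2:6][CH2:7][CH:2]=[CH2:5]`. As drawn, from left to right, this step is a Claisen-type [3,3]-sigmatropic rearrangement of an allyl vinyl or allyl aryl ether, sulfide or amine. C6-C7 is the bond to make and S4-C5 is the bond to break. The remaining changes are shifts of double bonds along one open chain of six atoms, with C7 at one end and C6 at the other.

Take the reactant, `[CH2:7]=[CH:2][CH2:5][S:4][C:9](=[CH2:6])C(C)C`, from the sulfur outward. It is a sulfide, and S4 carries two different carbon groups. On one side sits an allyl group: S4 is bonded to the methylene carbon C5, C5 to C2, which carries one hydrogen, and C2 to the terminal methylene C7. On the other side S4 is bonded to C9, the inner carbon of a vinyl group whose outer end is the methylene C6. C9 also carries the isopropyl group, the one substituent in the molecule. No bond inside that group changes.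

Two double bonds are drawn in the reactant. C2-C7 drops to a single bond and C6-C9 drops to a single bond. C9-S4 rises to a double bond and C5-C2 rises to a double bond. At the saddle point the six reacting atoms form a ring in a chair shape.

The product, `[CH2:5]=[CH:2][CH2:7][CH2:6][C:9](=[S:4])C(C)C`, is an open-chain thioketone with a terminal alkene. S4 now has C9 as its one neighbour, and C9 bears the isopropyl group and C6.

Counted from the reactant at its lowest located minimum: electronic energies, gas phase, geometries from B3LYP-D3(BJ)/def2-SVP throughout. This step's barrier is 21.6 kcal/mol at B3LYP/def2-SVP and 18.8 kcal/mol at B3LYP-D3(BJ)/def2-SVP: it moves by -2.8 kcal/mol. The class's own record, 2,091 steps computed alike: a median move of -3.3 kcal/mol, eight of ten from -5.2 kcal/mol to -1.6 kcal/mol: this step lies inside that span. The barrier at B3LYP/def2-SVP with the class's median added came within 1.9 kcal/mol of the barrier at B3LYP-D3(BJ)/def2-SVP in eight of ten or more of these steps: allow for as much on a next step of the class. For this step the sum is 18.3 kcal/mol and the barrier at B3LYP-D3(BJ)/def2-SVP 18.8 kcal/mol: 0.5 kcal/mol apart, within the allowance.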